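`C[CH:2]=[O:3].C/[CH:9]=[CH:6]\O`

As drawn, acetaldehyde brings a methyl group and a hydrogen on its carbonyl carbon C2, and the enol brings a hydroxyl group on C6 and a methyl group on C9, each of these two alkene carbons also holding one hydrogen: `C[CH:2]=[O:3].C/[CH:9]=[CH:6]\O>>C[CH:2]1[O:3][CH:6](O)[CH:9]1C`. A class here gathers steps in which the same bonds change; in this step a carbon-carbon bond forms, a carbon-oxygen bond forms, a carbon-carbon double bond becomes a single bond and a carbon-oxygen double bond becomes a single bond; its fellow members are steps that start from two molecules, from a public data set, recomputed here. For the class it counts which bonds change and which of them share an atom, nothing else in the molecules; no member has more than 10 non-hydrogen atoms.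

Acetaldehyde, `C[CH:2]=[O:3]`, offers the double bond C2-O3, and O3 is terminal. The enol, `C/[CH:9]=[CH:6]\O`, offers the double bond C6-C9, and its methyl and hydroxyl groups stand cis across that bond. Two bonds form between the two molecules: C2-C9 forms between the carbonyl carbon and the methyl-bearing alkene carbon, and O3-C6 forms between the carbonyl oxygen and the hydroxyl-bearing alkene carbon. C6-C9 drops to a single bond, and C2-O3 drops to a single bond. At the saddle point the reacting atoms form a ring of four atoms. The product, `C[CH:2]1[O:3][CH:6](O)[CH:9]1C`, is an oxetane, whose new four-membered ring holds O3 as an ether oxygen; C6 is now a hemiacetal carbon bearing two oxygens, and C2 and C9 each bear a methyl group and a hydrogen.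

On geometries from B3LYP-D3(BJ)/def2-SVP throughout: electronic energies in the gas phase, with barriers from the separated molecules. This step's barrier reads 41.8 kcal/mol at B3LYP-D3(BJ)/def2-SVP and 42.9 kcal/mol at ωB97M-V/def2-TZVP, a move by +1.1 kcal/mol. That move has a median of +1.0 kcal/mol in its class (193 steps computed alike) and runs from -0.5 kcal/mol to +3.1 kcal/mol in eight of ten: this step lies inside that span. The class moves by +1.0 kcal/mol in the median, by less than its allowance; on a single step the median may help or not; what carries over to a next step computed alike is the barrier at B3LYP-D3(BJ)/def2-SVP plus the class's median, with an allowance of 2.1 kcal/mol, as an estimate of the barrier at ωB97M-V/def2-TZVP: it held in eight of ten or more of these steps. Taken as it is, this step's barrier at B3LYP-D3(BJ)/def2-SVP misses the one at ωB97M-V/def2-TZVP by 1.1 kcal/mol; with the median added the sum reads 42.8 kcal/mol and misses by 0.1 kcal/mol: within the allowance. This step is one of the 193 steps counted.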